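Which bonds change in the step `C/[C:8]([CH3:5])=[CH:7]/[CH:2]=[N:9]/Cc1ccccc1>>C[C:8](=[CH2:5])/[CH:7]=[CH:2]\[NH:9]Cc1ccccc1`, and what stands at the reacting atoms?

H5-N9 has to be made and H5-C5 has to be broken. The step drawn here, read from left to right, is a [1,5] sigmatropic shift of hydrogen from a methyl group, cis to the imine carbon and facing the lone pair of nitrogen, to the nitrogen of a 1-azadiene, giving a dienamine. The reactant is an open-chain imine: C2 carries one hydrogen and is double-bonded to N9, and N9 carries a benzyl group. C2 is joined by a single bond to C7, a carbon with one hydrogen, and C7 is double-bonded to C8. C8 carries two methyl groups; C5 is the carbon of one of them, with H5 among its three hydrogens. The product is an open-chain dienamine. In it, N9 carries the former H5 beside the benzyl group, and C5 is a methylene end with two hydrogens, bonded to C8 beside the methyl group. C5-C8 rises to a double bond, C8-C7 drops to a single bond, C7-C2 rises to a double bond, and C2-N9 drops to a single bond. As drawn, C8 and N9 stand on the same side of the C7-C2 double bond, and C2 and C7 each carry one hydrogen.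

Reaction energies are differences between the reactant and the product, each at its lowest located minimum; one set of geometries, optimised at B3LYP-D3(BJ)/def2-SVP, serves both levels; all energies are electronic energies in the gas phase. At M06-2X/def2-TZVP this step's reaction energy is 1.4 kcal/mol; at ωB97M-V/def2-TZVP it is 2.6 kcal/mol; that is a shift of +1.2 kcal/mol. For this class (71 counted steps), the median shift is +1.1 kcal/mol and eight of ten fall between +0.7 kcal/mol and +1.4 kcal/mol; this step is among those counted and lies inside that span. As to a further step of the class, its reaction energy at M06-2X/def2-TZVP plus 1.1 kcal/mol stands for the one at ωB97M-V/def2-TZVP, with a margin of 0.4 kcal/mol, as far as that span reaches from the median; the margin is on the shift between the two levels alone, not on how accurate either level is. On this step: 1.4 kcal/mol plus 1.1 kcal/mol gives 2.5 kcal/mol; at ωB97M-V/def2-TZVP the calculation gives 2.6 kcal/mol, 0.1 kcal/mol away, inside the margin.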